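Start with what hangs on the reacting atoms. Formic acid, `O[CH:7]=[O:1]`: C7 carries a hydrogen and a hydroxyl group and is double-bonded to O1, which bears nothing else. Methylaziridine, `C[CH:4]1C[NH:6]1`: a three-membered ring of C4, N6 and a methylene carbon. C4 is the ring carbon with the methyl group and one hydrogen on it. N6 is the ring nitrogen, with one hydrogen of its own, bonded to C4 and to the methylene carbon. Both molecules are neutral as drawn. Written out, the step is `O[CH:7]=[O:1].C[CH:4]1C[NH:6]1>>C[CH:4]1C[NH:6][CH:7](O)[O:1]1`. Steps of two public data sets, computed anew, with the same pattern of forming, breaking and order-changing bonds between the same elements make up its class.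

Two bonds form and one breaks, and a fourth bond changes its order. N6-C7 forms: the ring nitrogen attaches to the acid carbon. C4-O1 forms: the carbonyl oxygen attaches to the carbon with the methyl group. C4-N6 breaks, and this opens the three-membered ring. C7-O1 drops to a single bond. The bond from N6 to the methylene carbon stays, and so does the hydroxyl group on C7. At the saddle point the reacting atoms N6, C7, O1 and C4 form a ring of four atoms. The product, `C[CH:4]1C[NH:6][CH:7](O)[O:1]1`, has a new five-membered ring made of C4, the methylene carbon, N6, C7 and O1. C7 now bears N6 and O1 beside its hydroxyl group and its hydrogen, C4 bears O1 where it had N6, and N6 keeps its hydrogen.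

Geometries from B3LYP-D3(BJ)/def2-SVP; on them electronic energies in the gas phase, barriers from the separated molecules. 55.2 kcal/mol at M06-2X/def2-TZVP, 52.3 kcal/mol at ωB97M-V/def2-TZVP: this step's barrier moves by -2.9 kcal/mol between the two. The class's own record, 121 steps computed alike: a median move of -1.0 kcal/mol, eight of ten from -2.4 kcal/mol to -0.1 kcal/mol: this step lies under the lower end of that span. A next step of this class computed alike: its barrier at M06-2X/def2-TZVP plus the class's median, give or take 1.4 kcal/mol, is what to expect at ωB97M-V/def2-TZVP: it held in eight of ten or more of these steps. This step's own sum, 54.2 kcal/mol, misses its barrier at ωB97M-V/def2-TZVP by 1.9 kcal/mol: more than the allowance; with nothing added the two barriers lie 2.9 kcal/mol apart; this step is one of the 121 steps counted.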